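`C/[CH:3]=[N:4]/[C:1](C)=[CH:5]/N`

A methyl group sits on C3, a second methyl group on C1 and an amino group on C5 of the open chain in `C/[CH:3]=[N:4]/[C:1](C)=[CH:5]/N>>C[CH:3]1[N:4]=[C:1](C)[CH:5]1N`. Sorted by what happens to the bonds, this step stands with steps that start from one molecule, from a public data set, recomputed alike, in which likewise a carbon-carbon bond forms, a carbon-nitrogen single bond becomes a double bond, a carbon-carbon double bond becomes a single bond and a carbon-nitrogen double bond becomes a single bond. In the steps of one class the same bonds change and the same ones share an atom; the members have at most 10 non-hydrogen atoms. The chain runs C3, N4, C1, C5, with a carbon-nitrogen double bond between C3 and N4 and a carbon-carbon double bond between C1 and C5, and N4 links the two double bonds. C3 and C5, the two ends of the chain, each bear one hydrogen, and neither C1 nor N4 bears any. In this step the two chain ends join: the bond C5-C3 forms. C1-C5 drops to a single bond and C3-N4 drops to a single bond, while C1-N4 rises to a double bond. At the saddle point the reacting atoms form a ring of four atoms. The product `C[C:1]1=[N:4][CH:3](C)[CH:5]1N` is a four-membered ring of three carbons and one nitrogen, whose only double bond now lies between C1 and N4. In that ring C3 bears its methyl group and one hydrogen beside C5, which bears the amino group and one hydrogen, and C1 bears its methyl group on the double bond. Gas phase, electronic energies, barriers from the minimum at the reactant end of the path; the geometries come from B3LYP-D3(BJ)/def2-SVP. At M06-2X/def2-TZVP this step's barrier is 32.6 kcal/mol, at ωB97M-V/def2-TZVP 31.0 kcal/mol: a move by -1.6 kcal/mol. That move has a median of -2.1 kcal/mol in its class (289 steps computed alike) and runs from -2.8 kcal/mol to -1.5 kcal/mol in eight of ten: this step lies inside that span. For a next step computed alike expect the barrier at ωB97M-V/def2-TZVP within 0.7 kcal/mol of its barrier at M06-2X/def2-TZVP plus the class's median: eight of ten or more of the counted steps lay inside. If nothing is added, this step's barrier at M06-2X/def2-TZVP is 1.6 kcal/mol off the one at ωB97M-V/def2-TZVP; adding the median gives 30.5 kcal/mol and leaves 0.5 kcal/mol: within the allowance. This step belongs to the 289 steps counted.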